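Student: How high is the barrier when this ketene meets this alkyne, and what margin do I keep for a further step of the same class?

Tutor: Let us begin with the drawing, `O=[C:6]=[C:9](Cl)Cl.CC[C:3]#[C:8]C1OCCO1>>CC[C:3]1=[C:8](C2OCCO2)[C:6](=O)[C:9]1(Cl)Cl`, and with the groups on its reacting atoms. As drawn, from left to right, this step is a [2+2] cycloaddition of a ketene with an alkyne to a cyclobutenone. In the ketene, C6 carries the oxygen and is doubly bonded to C9, and C9 carries two chlorine atoms. The alkyne has its triple bond between C3 and C8. C3 carries an ethyl group, and C8 carries a five-membered dioxolane ring, joined through the ring carbon that stands between the two oxygens. Neither alkyne carbon bears a hydrogen. Two bonds form: C9-C3 joins the dichlorinated carbon of the ketene to the ethyl-bearing alkyne carbon, and C6-C8 joins the ketene's carbonyl carbon to the alkyne carbon with the dioxolane ring. C9-C6 drops to a single bond, and C8-C3 drops to a double bond. New in the product is one four-membered ring of C3, C8, C6 and C9, in which C6 is a ketone carbon next to the dichlorinated C9, and the ethyl group on C3 and the dioxolane ring on C8 stand on the ring's double bond.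

In the steps of this class two molecules meet at the saddle point; either barrier is a height above the separated molecules; energies, harmonic frequencies and geometries are from B3LYP-D3(BJ)/def2-SVP, each gas ideal, 1 atm, 298.15 K. To the electronic barrier are added the changes in zero-point energy and thermal enthalpy and the entropy term, which is minus the temperature times the change in entropy. A correction of +14.1 kcal/mol leads from this step's barrier of 3.2 kcal/mol in electronic energy to 17.3 kcal/mol in free energy. +14.1 kcal/mol is the entropy term by itself: where two molecules moved and turned freely, one unit does so at the saddle point, and the rest has become vibration. Over 102 counted steps of the class: a median correction of +12.4 kcal/mol, +10.4 kcal/mol to +14.0 kcal/mol for four in five; this step's correction lies over that range. The electronic barrier of a further step, raised by 12.4 kcal/mol, estimates the barrier in free energy; the margin, 2.0 kcal/mol, was enough for at least four in five counted steps. Applied here the rule yields 15.6 kcal/mol, the calculation 17.3 kcal/mol; that leaves 1.7 kcal/mol, which is inside the margin; the margin is the greater distance from the median to an end of the range, so a step past the end nearer the median may still fall inside it.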